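Start with what is drawn, here for the 3-fluorophenyl member: `CC(=O)/[CH:1]=[CH:9]/[CH:5]=[CH2:3].Fc1cccc([CH:7]=[O:8])c1>>CC(=O)[C@@H:1]1[CH:9]=[CH:5][CH2:3][C@H:7](c2cccc(F)c2)[O:8]1`. The 2-chlorophenyl member swaps in the aldehyde `Clc1ccccc1[CH:7]=[O:8]` and keeps the diene `CC(=O)/[CH:1]=[CH:9]/[CH:5]=[CH2:3]`. C1 carries the acetyl group, C3 is the bare methylene end of the diene, C7 is the aldehyde carbon with the aryl ring on it, and O8 is its oxygen. Two bonds form, C3-C7 and C1-O8, and a ring of six atoms closes. C5-C9 rises to a double bond; C3-C5, C9-C1 and C7-O8 each drop to a single bond. The one change sits on the ring attached to C7, an atom that gains a bond: chlorine in the ortho position in one member, fluorine in the meta position in the other.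

The forecaster reasoned that anything leaving C7 more electron-deficient should ease the approach of C3. The forecaster expected the ortho chlorine to pull on C7 from close by and to twist the ring partly out of conjugation with the aldehyde. The forecaster thought the meta fluorine would pull from a distance and leave that conjugation intact. The forecaster judged that the cost of bringing an ortho-substituted ring into the endo arrangement would count for less than these effects. The forecaster concluded that the 2-chlorophenyl member would have the lower barrier, and it guessed a value for the gap.

Now the barriers. Unless the sentence names something else, read every energy as electronic energy at ωB97M-V/def2-TZVP on geometries from B3LYP-D3(BJ)/def2-SVP in the gas phase and every barrier as measured from the separated molecules. The blind forecast that the 2-chlorophenyl member would have the lower barrier holds: the barrier in electronic energy above the separated molecules at ωB97M-V/def2-TZVP//B3LYP-D3(BJ)/def2-SVP in the gas phase for the 3-fluorophenyl member, 24.8 kcal/mol, is higher than that for the 2-chlorophenyl member, 22.6 kcal/mol. As a difference between the members, the barrier in electronic energy above the separated molecules at ωB97M-V/def2-TZVP//B3LYP-D3(BJ)/def2-SVP in the gas phase of the 3-fluorophenyl member lies 2.2 kcal/mol above that of the 2-chlorophenyl member. The blind forecast of 1.3 kcal/mol for the gap by which the 2-chlorophenyl member would lie below the other, both barriers taken in electronic energy above the separated molecules at ωB97M-V/def2-TZVP//B3LYP-D3(BJ)/def2-SVP in the gas phase, came out 0.9 kcal/mol too small, which counts as a hit.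

Next, the transition states. The 3-fluorophenyl member's is endo, with the acetyl carbonyl s-cis to the C9-C1 double bond and the reacting atoms in a ring of six atoms, and the 2-chlorophenyl member's is endo, with that carbonyl s-cis and a ring of six atoms too. The aryl ring sits on C7. The next bonds to ask about are C3-C7, then C1-O8, with the charges on the four atoms that form them. Bond orders are Wiberg bond orders in the IAO basis and charges are IAO charges, at B3LYP-D3(BJ)/def2-SVP. The two members are about the same in the share of its change in bond order that C3-C7 has made, the share of its change in bond order that C1-O8 has made, the charge on C3, the charge on C1, the charge on C7 and the charge on O8, all at the transition state. On where the saddle point sits along the path, the transition state is central in both members.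

As for where the step ends, the reaction energy in electronic energy between the separate, relaxed molecules of the two sides at ωB97M-V/def2-TZVP//B3LYP-D3(BJ)/def2-SVP in the gas phase for the 2-chlorophenyl member, -22.9 kcal/mol, and that for the 3-fluorophenyl member, -23.4 kcal/mol, are about the same. For one more comparison of barriers, the barrier in electronic energy above the separated molecules at B3LYP-D3(BJ)/def2-SVP in the gas phase for the 2-chlorophenyl member, 17.8 kcal/mol, is lower than that for the 3-fluorophenyl member, 20.2 kcal/mol.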